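Note to self, reading `CCC(=O)[c:8]1[cH:10]cc[c:7]([O:5][CH2:1][CH:6]=[CH2:9])[cH:3]1>>CCC(=O)[C:8]1=[CH:10]C=C[C:7](=[O:5])[C@H:3]1[CH2:9][CH:6]=[CH2:1]` from the left. C7 is a ring carbon carrying O5, and O5 carries the allyl chain: C1 is the methylene on oxygen, C6 comes next, and the terminal C9 is joined to C6 by a double bond. C3 is the ring carbon next to C7. It has one hydrogen, and its other ring neighbour is C8, which carries the propanoyl group. C10 is the ring carbon on the other side of C8. On the right, O5 is a ketone oxygen on C7, and C3 holds its hydrogen plus the chain, now attached through C9.

So C3-C9 forms and O5-C1 breaks. C7-O5 rises to a double bond, C1-C6 rises to a double bond, and C6-C9 drops to a single bond. As drawn, from left to right, this step is a Claisen-type [3,3]-sigmatropic rearrangement of an allyl vinyl or allyl aryl ether, sulfide or amine. In the optimised saddle point, six of the eight labelled atoms form a ring, and its shape is a boat.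

What I want pinned down for later: how high is that saddle point, where does the count start, and how far does the number move with the level and with a solvent continuum?

Convention first: unless something else is named, an energy here is an electronic energy at ωB97M-V/def2-TZVP on geometries from B3LYP-D3(BJ)/def2-SVP in the gas phase, and a barrier is counted from the reactant at its lowest located minimum. On that footing the calculation finds a barrier in electronic energy above the reactant at its lowest located minimum at ωB97M-V/def2-TZVP//B3LYP-D3(BJ)/def2-SVP in the gas phase that comes to 44.4 kcal/mol.

The end of the path is a starting point of its own. Counting from there, the same saddle point has a barrier in electronic energy above the minimum at the reactant end of the path at ωB97M-V/def2-TZVP//B3LYP-D3(BJ)/def2-SVP in the gas phase that comes to 43.2 kcal/mol.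

Next question, the level. Keeping the structures of the saddle point and of the minima on both sides as B3LYP-D3(BJ)/def2-SVP gave them, the barrier in electronic energy above the reactant at its lowest located minimum in the gas phase is 37.6 kcal/mol at B3LYP-D3(BJ)/def2-SVP, 35.8 kcal/mol at B3LYP-D3(BJ)/6-31G(d), 45.8 kcal/mol at M06-2X/def2-TZVP, 42.3 kcal/mol at ωB97X-D/6-311+G(d,p) and 44.4 kcal/mol at ωB97M-V/def2-TZVP.

Now each one set against the level of the geometries. The smaller basis first: going from B3LYP-D3(BJ)/def2-SVP to B3LYP-D3(BJ)/6-31G(d)//B3LYP-D3(BJ)/def2-SVP, in electronic energy in the gas phase, lowers the barrier, counted from the reactant at its lowest located minimum, by 1.8 kcal/mol. For the next functional, going from B3LYP-D3(BJ)/def2-SVP to M06-2X/def2-TZVP//B3LYP-D3(BJ)/def2-SVP, in electronic energy in the gas phase, raises the barrier, counted from the reactant at its lowest located minimum, by 8.2 kcal/mol. And for the remaining one, going from B3LYP-D3(BJ)/def2-SVP to ωB97X-D/6-311+G(d,p)//B3LYP-D3(BJ)/def2-SVP, in electronic energy in the gas phase, raises the barrier, counted from the reactant at its lowest located minimum, by 4.7 kcal/mol.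

What does a continuum around the molecule do to the number? For the first solvent, going from the gas phase to a conductor-like polarizable continuum model of acetonitrile at B3LYP-D3(BJ)/def2-SVP, in electronic energy, lowers the barrier, counted from the reactant at its lowest located minimum, by 1.6 kcal/mol, and going from the gas phase to the SMD (solvation model based on density) continuum model of acetonitrile at B3LYP-D3(BJ)/def2-SVP, in electronic energy, moves the barrier, counted from the reactant at its lowest located minimum, by 1.0 kcal/mol, which counts as about the same. The second solvent gets the same two treatments: going from the gas phase to a conductor-like polarizable continuum model of toluene at B3LYP-D3(BJ)/def2-SVP, in electronic energy, moves the barrier, counted from the reactant at its lowest located minimum, by 0.9 kcal/mol, which counts as about the same, and going from the gas phase to the SMD (solvation model based on density) continuum model of toluene at B3LYP-D3(BJ)/def2-SVP, in electronic energy, moves the barrier, counted from the reactant at its lowest located minimum, by 0.4 kcal/mol, which counts as about the same.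

Where does the step lead? Back to the ketone on the right of the drawing, with C3 bearing the chain.

The step comes with a 12.0 kcal/mol reaction energy in electronic energy between the minima at the two ends of the path at B3LYP-D3(BJ)/def2-SVP in the gas phase.

It also comes with a 10.5 kcal/mol reaction energy in electronic energy between the minima at the two ends of the path at ωB97M-V/def2-TZVP//B3LYP-D3(BJ)/def2-SVP in the gas phase.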